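Start with the groups at the reacting atoms, read from the drawn reaction `CCO[C:3]1=[C:1](Cl)[C@@H:4]2CC[C@H:9]1[C:6]2=[O:2]>>CCO[C:3]1=[CH:9]CC[CH:4]=[C:1]1Cl.[C-:6]#[O+:2]`: the ketone carbon C6 carries O2 and is bonded to C4 and C9, and each of those two carbons has one hydrogen and one methylene neighbour, with C1 as the third neighbour of C4 and C3 as the third neighbour of C9. The step drawn here, read from left to right, is a cheletropic loss of carbon monoxide from a cyclic ketone to a diene. Next to those bridgehead carbons, C1 carries chlorine, C3 carries the ethoxy group, and C1 and C3 share the one carbon-carbon double bond of the ketone. The reactant is bicyclic: a six-membered carbocycle with a one-carbon carbonyl bridge across it. The product side has two molecules: the diene, a six-membered ring with chlorine and ethoxy substituents, and carbon monoxide. Gone on the product side are C4-C6 and C9-C6, and C6 leaves with O2. No pair of atoms that was apart in the ketone is joined in the products. In the diene, C4-C1 rises to a double bond, C3-C9 rises to a double bond, and C1-C3 drops to a single bond. C6-O2, drawn double in the ketone, is drawn triple in carbon monoxide, with a formal negative charge on C6 and a formal positive charge on O2.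

A reaction energy is the difference between the separate, relaxed molecules of the two sides; electronic energies in the gas phase are used throughout; one set of geometries, optimised at B3LYP-D3(BJ)/def2-SVP, serves both levels. This step's reaction energy is 10.2 kcal/mol at B3LYP-D3(BJ)/def2-SVP and 6.1 kcal/mol at ωB97M-V/def2-TZVP, a shift of -4.1 kcal/mol. For this class (454 counted steps), the median shift is -4.6 kcal/mol and eight of ten fall between -6.5 kcal/mol and -3.4 kcal/mol; this step is among those counted and lies inside that span. As to a further step of the class, the estimate of the reaction energy at ωB97M-V/def2-TZVP is the value at B3LYP-D3(BJ)/def2-SVP less 4.6 kcal/mol; the margin is 1.9 kcal/mol, as far as that span reaches from the median; it is the shift's spread that the margin measures: how near either level comes to the true value is another matter. Worked on this step, 10.2 kcal/mol less 4.6 kcal/mol makes 5.6 kcal/mol; the value computed at ωB97M-V/def2-TZVP is 6.1 kcal/mol, 0.5 kcal/mol away, inside the margin.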